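The question is which bonds change in this step and what its barrier comes to in two kinds of calculation, set beside the other steps of its class.

The structures, `C/[N+:4]([O-:1])=[CH:2]/C1CC1.NC(=O)[CH:3]=[CH2:7]>>C[N:4]1[O:1][CH2:7][C@@H:3](C(N)=O)[C@@H:2]1C1CC1`, carry a methyl group on N4 and a cyclopropyl group on C2 of the nitrone, a carboxamide group on C3 of the alkene, and two hydrogens on C7. The step drawn here, read from left to right, is a 1,3-dipolar cycloaddition of a nitrone to an alkene.

In the nitrone, O1 is bonded to N4 alone and holds the formal negative charge. N4 holds the formal positive charge and is joined to C2 by a double bond, and C2 bears one hydrogen beside its cyclopropyl group. In the alkene, C3 and C7 share the double bond, and C3 bears one hydrogen beside the carboxamide group, which is attached through its carbonyl carbon and has two hydrogens on its nitrogen.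

Two bonds form: C2-C3 joins the nitrone carbon to the substituted alkene carbon, and O1-C7 joins the nitrone oxygen to the methylene end of the alkene. C2-N4 drops to a single bond, and C3-C7 drops to a single bond. N4-O1 is drawn as a single bond on both sides of the arrow. At the saddle point the five reacting atoms form a ring, and the transition state is endo, with the carboxamide's carbonyl group s-cis to the reacting C3-C7 double bond.

New in the product is a saturated ring of five atoms, closed by C2-C3 and O1-C7. N4 there is neutral and bears the methyl group, and C2 and C3 are stereocentres bearing the cyclopropyl and carboxamide groups.

Counted from the separated molecules: electronic energies, gas phase, geometries from B3LYP-D3(BJ)/def2-SVP throughout. From B3LYP/def2-SVP to B3LYP-D3(BJ)/def2-SVP this step's barrier goes from 11.5 kcal/mol to 2.0 kcal/mol: by -9.5 kcal/mol. The 299 steps of its class computed alike show -8.6 kcal/mol in the median for that change, eight of ten between -10.1 kcal/mol and -7.3 kcal/mol: this step lies inside that span. What to allow for on a next step of this class computed alike: 1.5 kcal/mol around the barrier at B3LYP/def2-SVP with the class's median added, as in eight of ten or more of these steps. This step's own sum, 2.9 kcal/mol, misses its barrier at B3LYP-D3(BJ)/def2-SVP by 0.9 kcal/mol: within the allowance.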